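What is drawn? `C/[CH:1]=[N+:8](/C)[O-:6]` has a methyl group on C1 and a second methyl group on N8. C1 is double-bonded to N8. O6 carries the negative formal charge and N8 the positive one. I take C1 and O6 as the two ends of the reacting unit, with N8 between them. N8 itself takes no new bond on either path, and it stays in the ring between C1 and O6.

Now the other molecule, `FC[C:9]#[CH:3]`. C3 is the bare end of the triple bond and holds a hydrogen. C9 is the other end and bears the fluoromethyl group. The two carbons of the triple bond differ by that one group, so C1 and O6 can meet them in two orientations. That is the fork.

Orientation one: `C/[CH:1]=[N+:8](/C)[O-:6].FC[C:9]#[CH:3]>>C[C@@H:1]1[N:8](C)[O:6][C:9](CF)=[CH:3]1`. Here C1-C3 forms and O6-C9 forms, and the substituted carbon ends up at oxygen. Orientation two: `C/[CH:1]=[N+:8](/C)[O-:6].FC[C:9]#[CH:3]>>C[C@H:1]1[N:8](C)[O:6][CH:3]=[C:9]1CF`. Here C1-C9 forms and O6-C3 forms, and the substituted carbon ends up at carbon. Two bonds form on each path, and they are different bonds. Both products are rings of five atoms: C1, N8, O6, C3 and C9. In both, C1-N8 drops to a single bond. In both, the triple bond ends as a ring double bond.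

What would one expect from the structures alone? The forecaster reasoned that C1 was the encumbered end and that the oxygen end was free. It reasoned that placing C9 next to oxygen would keep the fluoromethyl group away from the methyl group on C1. The forecaster thought that the fluoromethyl group would polarise the triple bond only weakly. It reasoned that the large frontier lobes would lie on C3 and on C1, and that this pairing would again join C1 to C3. The forecaster expected that the substituted carbon at oxygen path would have the lower barrier.

The level is ωB97M-V/def2-TZVP//B3LYP-D3(BJ)/def2-SVP in the gas phase, the energies are given in electronic energy and a barrier is counted from the separated molecules, unless something else is named. On the barriers, the blind forecast that the substituted carbon at oxygen path would have the lower barrier does not hold: the barrier in electronic energy above the separated molecules at ωB97M-V/def2-TZVP//B3LYP-D3(BJ)/def2-SVP in the gas phase on the substituted carbon at oxygen path, 11.1 kcal/mol, and that on the substituted carbon at carbon path, 11.2 kcal/mol, are about the same.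

Now the saddle points, one path at a time. The bond orders are of Wiberg's kind, in the IAO basis, at B3LYP-D3(BJ)/def2-SVP. At each saddle point the reacting atoms form a ring of five atoms. I want the two new distances there, and then how far each new bond has come.

I take the first orientation. Its optimised structure has C1-C3 at 2.15 Å and O6-C9 at 2.18 Å at the transition state of the substituted carbon at oxygen path. C1-C3 has made 36% of its change in bond order, and O6-C9 has made 26% of its change in bond order.

Now the second orientation, with C3 and C9 trading places. Its optimised structure has C1-C9 at 2.26 Å and O6-C3 at 2.04 Å at the transition state of the substituted carbon at carbon path. C1-C9 has made 29% of its change in bond order, and O6-C3 has made 32% of its change in bond order. I read those two figures as a pair. At the transition state of the substituted carbon at carbon path, O6-C3 and C1-C9 are about equally far along.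

Where does each saddle point sit along its path? The transition state is early in both paths.

Back to the two barriers, both counted from the same two molecules. Set side by side, the barrier in electronic energy above the separated molecules at ωB97M-V/def2-TZVP//B3LYP-D3(BJ)/def2-SVP in the gas phase of the substituted carbon at carbon path and that of the substituted carbon at oxygen path lie 0.1 kcal/mol apart, which counts as about the same. I commit to the plain statement: the substituted carbon at oxygen path and the substituted carbon at carbon path lie too close to name a winner.

What of the products? The two rings differ in where the fluoromethyl group stands: on the ring carbon bonded to oxygen, or on the ring carbon bonded to C1. I put their energies next to each other. The reaction energy in electronic energy between the separate, relaxed molecules of the two sides at ωB97M-V/def2-TZVP//B3LYP-D3(BJ)/def2-SVP in the gas phase on the substituted carbon at oxygen path, -51.0 kcal/mol, and that on the substituted carbon at carbon path, -50.8 kcal/mol, are about the same.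

I have one more pair of barriers to read. The barrier in electronic energy above the separated molecules at B3LYP-D3(BJ)/def2-SVP in the gas phase on the substituted carbon at oxygen path, 5.8 kcal/mol, and that on the substituted carbon at carbon path, 5.6 kcal/mol, are about the same.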